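`C[N:9]([C:3](C(F)F)=[O:5])[SiH:8](C)C>>C/[N:9]=[C:3](\C(F)F)[O:5][SiH:8](C)C`

`C[N:9]([C:3](c1ccc(Br)cc1)=[O:5])[SiH:8](C)C>>C/[N:9]=[C:3](\c1ccc(Br)cc1)[O:5][SiH:8](C)C`

Each of the two reactions drawn here, read from left to right, is a 1,3-shift of a silyl group from nitrogen to oxygen.

The difluoromethyl member and the 4-bromophenyl member share the unit that changes its place: a dimethylsilyl group, whose silicon Si8 carries two methyl groups and one hydrogen. Also common to both is the methyl group on N9. Each reactant is a silyl amide: N9 is bonded to its methyl group, to Si8 and to the carbonyl carbon C3, and C3 is double-bonded to O5. The change of bonds is the same in the two members. The Si8-O5 bond forms and the Si8-N9 bond breaks; N9-C3 rises to a double bond and C3-O5 drops to a single bond. The one group that is changed stands on C3. In the difluoromethyl member it is a difluoromethyl group, a carbon bearing two fluorines and one hydrogen; in the 4-bromophenyl member it is a benzene ring bonded to C3, with bromine on the ring carbon opposite the point of attachment. C3 itself keeps the same three neighbours, and it lies next to O5 and N9, the two atoms that gain and lose the bond to Si8. Each product is a silyl imidate: Si8 is bonded to O5, and N9, with its methyl group, is double-bonded to C3, which still bears the changed group.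

Either member's barrier starts from the reactant at its lowest located minimum; at 1.0 kcal/mol or less a gap counts as too close to call; electronic energy and the level B3LYP-D3(BJ)/def2-SVP hold for every barrier here; each structure is the one optimised in the gas phase, and the solvent model is laid on it by a single point.

In the gas phase the barrier is 18.4 kcal/mol for the difluoromethyl member and 14.2 kcal/mol for the 4-bromophenyl member; the 4-bromophenyl member's is the lower by 4.2 kcal/mol.

In a conductor-like polarizable continuum model of acetonitrile, the difluoromethyl member has a barrier of 19.4 kcal/mol and the 4-bromophenyl member one of 15.0 kcal/mol: the 4-bromophenyl member has the lower one, by 4.4 kcal/mol.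

The change from the gas phase to the conductor-like model of acetonitrile moves the difluoromethyl member's barrier by +1.0 kcal/mol and the 4-bromophenyl member's by +0.8 kcal/mol; the gap between the two, counted as the 4-bromophenyl member's barrier less the difluoromethyl member's, changes from -4.2 kcal/mol to -4.4 kcal/mol, by 0.2 kcal/mol.

With 244 pairs of 171 reactions of this class counted, the sizes of the moves have these medians: 0.8 kcal/mol for a barrier, 0.2 kcal/mol for a gap; for eight of ten gaps the move is 0.5 kcal/mol or less; 162 of the pairs have a gap that is called in the gas phase: in the conductor-like model of acetonitrile the order is kept in 152 of these, turned round in none and too close to call in 10; the count holds this pair too.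

When a further pair of the class is taken up, carry the gap over from the gas phase to the conductor-like model of acetonitrile unchanged and allow 0.5 kcal/mol, which covers eight cases of ten; a barrier by itself moves by 0.8 kcal/mol in the median, at least twice as far as a gap (0.2 kcal/mol); what is counted is how the change of medium carries through a pair, not the error of the continuum model.

The gap of this pair moves by 0.2 kcal/mol, which lies within the 0.5 kcal/mol of eight in ten; the 4-bromophenyl member has the lower barrier in the gas phase and in the conductor-like model of acetonitrile alike: the order holds.

How often such an estimate holds was counted on some computed cases of the class; for further cases it may hold less often.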